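`C=C/[CH:6]=[CH:8]\[CH:2]=[CH:3]/[CH2:9]OC(C)C>>C=C[CH2:6]/[CH:8]=[CH:2]\[CH:3]=[CH:9]\OC(C)C`

`C=C/[CH:6]=[CH:8]\[CH:2]=[CH:3]/[CH2:9]c1ccoc1>>C=C[CH2:6]/[CH:8]=[CH:2]\[CH:3]=[CH:9]\c1ccoc1`

Read from left to right, both reactions drawn here are of one class: each is a [1,5]-sigmatropic hydrogen shift.

One group changes between these two structures, and it is the group on C9. The isopropoxy member has an oxygen there, and that oxygen carries an isopropyl group, a carbon with two methyls. The 3-furyl member has a ring carbon there. Its group is a five-membered ring of four carbons and one oxygen, joined to the chain through a carbon that is not next to the ring oxygen.

The rest of each reactant is the same: an open chain of seven carbons with three double bonds. One is the vinyl group on C6, and the others are C8-C6 and C3-C2. C9 is the saturated carbon at the far end, with two hydrogens, one of them H9.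

In both members the bond H9-C9 breaks and the bond H9-C6 forms. C8-C6 and C3-C2 each drop to a single bond, while C2-C8 and C9-C3 each rise to a double bond. The changed group sits directly on C9, a reacting atom that loses its bond to H9.

Each product has C6 as a saturated carbon with two hydrogens, between the vinyl group and a diene running from C8 to C9. The isopropoxy or 3-furyl group stands on the end of that diene.

No lower barrier is named where the two lie within 1.0 kcal/mol; the energies in both media rest on the geometries optimised in the gas phase; the numbers compared are electronic energies at B3LYP-D3(BJ)/def2-SVP; both members' barriers are counted from the reactant at its lowest located minimum.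

The isopropoxy member comes to a barrier of 34.6 kcal/mol in the gas phase, the 3-furyl member to one of 36.4 kcal/mol; the isopropoxy member's is the lower by 1.8 kcal/mol.

In a conductor-like polarizable continuum model of acetonitrile the barrier is 35.3 kcal/mol for the isopropoxy member and 37.3 kcal/mol for the 3-furyl member: the isopropoxy member has the lower barrier, by 2.0 kcal/mol.

From the gas phase to the conductor-like model of acetonitrile the isopropoxy member's barrier moves by +0.7 kcal/mol and the 3-furyl member's by +0.9 kcal/mol; with its sign, as the 3-furyl member's barrier less the isopropoxy member's, the gap reads +1.8 kcal/mol and then +2.0 kcal/mol: a move of 0.2 kcal/mol.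

Taking the counted pairs of the class together, 243 pairs of 139 reactions, a barrier's move has a median size of 0.6 kcal/mol, a gap's move one of 0.1 kcal/mol, and eight of ten gaps move by no more than 0.4 kcal/mol; of the 113 pairs whose gap is called in the gas phase, the order in the conductor-like model of acetonitrile is the same in 105, the reverse in none and too close to call in 8; the class's count takes in this pair too.

For a further pair of this class, the gap in the conductor-like model of acetonitrile is estimated as the gap in the gas phase, plus or minus 0.4 kcal/mol in eight cases of ten; the barriers themselves move at least twice as far: 0.6 kcal/mol in the median against 0.1 kcal/mol; how true the continuum model is lies outside these numbers.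

This pair's gap moves by 0.2 kcal/mol, within the allowance of 0.4 kcal/mol; and the order stands: the lower barrier is the isopropoxy member's in the gas phase and in the conductor-like model of acetonitrile.

How often such an estimate holds was counted on some computed cases of the class; for further cases it may hold less often.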